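Look first at what is drawn. The ring alkene `N#C[C:8]1=[CH:7]CCC1=O` carries the cyano group on C8, C8 is also bonded to the ketone carbon, and C7 bears a hydrogen. The second molecule is `[O:3]=[C:5]([O:9][OH:6])C(F)(F)F` in one member and `C[C:5](=[O:3])[O:9][OH:6]` in the other, and the one change is the group on C5: trifluoromethyl or methyl. What has to happen? O6 moves to the ring: C8-O6 and C7-O6 form, O6-O9 breaks, O6-H6 breaks and H6-O3 forms. The varied group is bonded to C5, and C5 carries both O3 and O9, the two oxygens at the reacting end of the molecule.

What should that group do? The forecaster reasoned that the cyano group and the ketone would pull density out of the double bond. It reasoned that the barrier would then be sensitive to how electrophilic the peracid would be. The forecaster argued that the trifluoromethyl group would weaken the oxygen-oxygen bond and would stabilise the charge developing on O3 and O9. The methyl group should do the opposite. The forecaster expected the trifluoromethyl member to have the lower barrier and guessed a size for the gap.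

Energies are given in electronic energy at ωB97M-V/def2-TZVP//B3LYP-D3(BJ)/def2-SVP in the gas phase, unless something else is named, and a barrier is counted from the separated molecules. On the direction of the effect, the blind forecast that the trifluoromethyl member would have the lower barrier holds: the barrier in electronic energy above the separated molecules at ωB97M-V/def2-TZVP//B3LYP-D3(BJ)/def2-SVP in the gas phase for the trifluoromethyl member, 25.7 kcal/mol, is lower than that for the methyl member, 29.0 kcal/mol. The blind forecast of 4.0 kcal/mol for the gap by which the trifluoromethyl member would lie below the other, both barriers taken in electronic energy above the separated molecules at ωB97M-V/def2-TZVP//B3LYP-D3(BJ)/def2-SVP in the gas phase, came out 0.7 kcal/mol too large, which counts as a hit. Read from one member to the other, the barrier in electronic energy above the separated molecules at ωB97M-V/def2-TZVP//B3LYP-D3(BJ)/def2-SVP in the gas phase of the methyl member lies 3.3 kcal/mol above that of the trifluoromethyl member.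

Now open each transition state. By bond order is meant the Wiberg bond order in the IAO basis, by charge the IAO charge, at B3LYP-D3(BJ)/def2-SVP. The transition state is early in both members. Start at the bond beside the changed end, O6-O9. The optimised structures have O6-O9 measuring 1.81 Å at the transition state of the trifluoromethyl member and O6-O9 measuring 1.78 Å at the transition state of the methyl member. O6-O9 and C7-O6 are about equally far along at the transition state of the trifluoromethyl member.

What happens on the ring side? C7-O6 at the transition state of the trifluoromethyl member, 1.88 Å, is longer than that bond at the transition state of the methyl member, 1.80 Å. At the other ring carbon the optimised geometries carry C8-O6 measuring 2.24 Å at the transition state of the trifluoromethyl member and C8-O6 measuring 2.27 Å at the transition state of the methyl member. At the transition state of the trifluoromethyl member, C7-O6 is further along than C8-O6, and at the transition state of the methyl member, C8-O6 is less advanced than C7-O6. And C8 itself, with its cyano group? The charge on C8 at the transition state of the methyl member, -0.08 e, is more negative than that at the transition state of the trifluoromethyl member, -0.05 e. The two members are about the same in the O6-H6 distance, the charge on C7, the charge on O6, the charge on H6 and the charge on O9, all at the transition state.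

Where does the step end? The reaction energy in electronic energy between the separate, relaxed molecules of the two sides at ωB97M-V/def2-TZVP//B3LYP-D3(BJ)/def2-SVP in the gas phase for the trifluoromethyl member, -44.9 kcal/mol, is lower than that for the methyl member, -41.5 kcal/mol.

The proton remains to be placed: O6-H6 breaks and H6-O3 forms. H6-O3 at the transition state of the methyl member, 1.61 Å, is shorter than that bond at the transition state of the trifluoromethyl member, 1.70 Å. Does this distance go along with the barrier in this pair?

In this pair the lower barrier in electronic energy above the separated molecules at ωB97M-V/def2-TZVP//B3LYP-D3(BJ)/def2-SVP in the gas phase goes with the longer H6-O3 distance at the transition state.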